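`C[Si:2](C)(C)[CH2:4][C:9](C(=O)C(F)(F)F)=[O:6]`

Reading this drawing the way I would read any substrate, I start at silicon. Si2 carries three methyl groups, and its remaining bond goes to the methylene carbon C4. C4 is joined to the carbonyl carbon C9, whose oxygen is O6. The other neighbour of C9 is a second carbonyl group, and that one bears a trifluoromethyl group. The step as drawn is `C[Si:2](C)(C)[CH2:4][C:9](C(=O)C(F)(F)F)=[O:6]>>C[Si:2](C)(C)[O:6][C:9](C(=O)C(F)(F)F)=[CH2:4]`.

As drawn, from left to right, this step is a 1,3-shift of a silyl group from carbon to oxygen.

Si2-O6 forms and Si2-C4 breaks. C4-C9 rises to a double bond, and C9-O6 drops to a single bond.

The forecaster reasoned that silicon would be strongly drawn to oxygen and would readily expand its coordination. It expected O6 to begin bonding to Si2 with Si2-C4 still largely intact, and it concluded that Si2-O6 would change before Si2-C4. It pictured silicon turning five-coordinate and then shedding C4, so the path should run in two stages. The forecaster judged that stretching the strong silicon-carbon bond would push the barrier up, and it reasoned that the pull of silicon to oxygen and the activated carbonyl would hold the barrier down. It guessed a figure for the barrier on that balance. It expected a central transition state.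

Now to the calculation itself. Energies are given in electronic energy at B3LYP-D3(BJ)/def2-SVP in the gas phase, unless something else is named, and a barrier is counted from the minimum at the reactant end of the path. Also, by bond order is meant the Wiberg bond order in the IAO basis, by charge the IAO charge.

Take Si2 and its two partners, O6 and C4: 24% into the stretch of the path in which the bonds change, the electronic energy at B3LYP-D3(BJ)/def2-SVP in the gas phase stands at 29.4 kcal/mol above the minimum at the reactant end of the path; Si2-O6 is 2.27 Å long (bond order 0.16), Si2-C4 is 2.11 Å long (0.62).

Where does the transition state lie? The transition state lies at 47% of the stretch of the path in which the bonds change. The blind forecast that the transition state would be central holds: the two forming and breaking bonds have made 51% of their change in bond order at the transition state, on average: by that measure (under 40% early, over 60% late) it is central; where it lies on the way, in per cent of the stretch, is another measure.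

How high is the climb? The calculation gives a barrier of 34.1 kcal/mol in electronic energy above the minimum at the reactant end of the path at ωB97M-V/def2-TZVP//B3LYP-D3(BJ)/def2-SVP in the gas phase. Beside it stands a barrier of 37.2 kcal/mol in electronic energy above the minimum at the reactant end of the path at B3LYP-D3(BJ)/def2-SVP in the gas phase. The blind forecast of 28.0 kcal/mol for the barrier in electronic energy above the minimum at the reactant end of the path at B3LYP-D3(BJ)/def2-SVP in the gas phase lies 9.2 kcal/mol under the calculated value.

Do the two bonds at Si2 change together or one after the other? Si2-C4 reaches half of its change at 43% of the stretch of the path in which the bonds change, and Si2-O6 reaches half of its change at 52% of that stretch. The blind forecast that Si2-O6 would change before Si2-C4 along the path has the numbers leaning against it: they put Si2-C4 ahead, though not by enough on every measure for a firm call. As for the profile as a whole, the forecast that the path would run in two stages does not hold: the path runs in one stage.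

Next comes the same pair of bonds at Si2, past the saddle point: 73% into the stretch of the path in which the bonds change, the electronic energy at B3LYP-D3(BJ)/def2-SVP in the gas phase stands at 28.2 kcal/mol above the minimum at the reactant end of the path; Si2-O6 is 1.90 Å long (bond order 0.54), Si2-C4 is 2.56 Å long (0.10).

At 73% of that stretch the path is not yet at its end: the energy there lies 40.9 kcal/mol above the minimum at the product end of the path. The step shows a reaction energy in electronic energy between the minima at the two ends of the path at B3LYP-D3(BJ)/def2-SVP in the gas phase that comes to -12.7 kcal/mol.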